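Start with what the drawing itself shows: `CC[C:3]#[N+:4][O-:5]` and `C/[CH:9]=[CH:7]/[N+](=O)[O-]`. An ethyl group sits on C3, and C3 is triply bonded to N4, which carries O5. In the other molecule C7 and C9 share a double bond. C7 bears the nitro group and C9 bears the methyl group. What must be established here? The two ends of the chain, C3 and O5, each need a new partner, and C7 and C9 are the two candidates. The candidates carry different groups, so two pairings have to be examined.

One pairing is drawn like this: `CC[C:3]#[N+:4][O-:5].C/[CH:9]=[CH:7]/[N+](=O)[O-]>>CC[C:3]1=[N:4][O:5][C@@H:7]([N+](=O)[O-])[C@@H:9]1C`. Here C3-C9 and O5-C7 form, C9-C7 drops to a single bond, C3-N4 drops to a double bond, and a ring of five atoms closes, with the nitro-bearing carbon bonded to O5 and the methyl-bearing carbon bonded to C3. The rival pairing is this one: `CC[C:3]#[N+:4][O-:5].C/[CH:9]=[CH:7]/[N+](=O)[O-]>>CC[C:3]1=[N:4][O:5][C@H:9](C)[C@H:7]1[N+](=O)[O-]`. Now C3-C7 and O5-C9 form, the nitro-bearing carbon is bonded to C3, and the methyl-bearing carbon is bonded to O5. Both rings contain C3, N4, O5, C7 and C9, and they differ in the sequence of C7 and C9 around the ring. Three things have to be known. How far apart are the bonding atoms at each transition state? How high is each barrier? Do the two products differ in energy?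

Geometry comes first. At each saddle point the reacting atoms form a ring of five atoms. Are the two new bonds of equal length there? One saddle point shows C3-C9 at 2.09 Å and O5-C7 at 2.32 Å at the transition state of the nitro-bearing carbon at oxygen path. The other shows C3-C7 at 2.24 Å and O5-C9 at 2.15 Å at the transition state of the nitro-bearing carbon at carbon path.

That leaves the heights. How high are the two barriers, and from what are they counted? Unless something else is named, barriers are counted from the separated molecules and given in electronic energy, in the gas phase, at ωB97M-V/def2-TZVP//B3LYP-D3(BJ)/def2-SVP. With that convention in hand, from the nitro-bearing carbon at oxygen path to the nitro-bearing carbon at carbon path the barrier in electronic energy above the separated molecules at ωB97M-V/def2-TZVP//B3LYP-D3(BJ)/def2-SVP in the gas phase goes down by 3.8 kcal/mol, from 12.9 kcal/mol to 9.1 kcal/mol. What does this say of the two paths as computed? The nitro-bearing carbon at carbon path is favoured over the nitro-bearing carbon at oxygen path, of the paths computed.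

Do the products carry a gap of their own? The reaction energy in electronic energy between the separate, relaxed molecules of the two sides at ωB97M-V/def2-TZVP//B3LYP-D3(BJ)/def2-SVP in the gas phase on the nitro-bearing carbon at oxygen path, -48.1 kcal/mol, and that on the nitro-bearing carbon at carbon path, -47.7 kcal/mol, are about the same.

The transition states themselves remain to be examined, one question at a time. The bond orders are of Wiberg's kind, in the IAO basis and the charges are IAO charges, at B3LYP-D3(BJ)/def2-SVP. Where on the path do they stand? The transition state is early in both paths. Which new bond has come further on each path? At the transition state of the nitro-bearing carbon at oxygen path, C3-C9 is further along than O5-C7. O5-C9 and C3-C7 are about equally far along at the transition state of the nitro-bearing carbon at carbon path.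

What of the charges on the chain that carries the ethyl group? The charge on C3 at the transition state of the nitro-bearing carbon at oxygen path, 0.05 e, and that at the transition state of the nitro-bearing carbon at carbon path, 0.07 e, are about the same. At the oxygen end, the charge on O5 at the transition state of the nitro-bearing carbon at oxygen path, -0.29 e, is more positive than that at the transition state of the nitro-bearing carbon at carbon path, -0.32 e. And what do the two alkene carbons carry? One saddle point has a charge of -0.12 e on C9 at the transition state of the nitro-bearing carbon at oxygen path and a charge of -0.09 e on C7. The other has a charge of -0.15 e on C7 at the transition state of the nitro-bearing carbon at carbon path and a charge of -0.04 e on C9.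

The last question is how far the gap hangs on the level of theory. The barrier in electronic energy above the separated molecules at B3LYP-D3(BJ)/def2-SVP in the gas phase on the nitro-bearing carbon at carbon path, 4.8 kcal/mol, is lower than that on the nitro-bearing carbon at oxygen path, 7.9 kcal/mol.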